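`CS[C@@]1(C)C[C@H:3]2[CH:4]=[CH:9][C@@H:7]1[N:2]=[N:6]2`

Notes to self on this one. Start with what sits on the reacting atoms. C7 is a junction carbon that carries one hydrogen, and one of its neighbours is the quaternary carbon bearing the methylthio group and a methyl group. C3, the other junction carbon, also carries one hydrogen, and its matching neighbour is a plain methylene. Three bridges link C3 and C7: N2 and N6 joined by a double bond, C4 and C9 joined by a double bond, and the methylene with the quaternary carbon. So one nitrogen-bearing carbon has the substituted carbon next door and the other has the methylene.

The step as drawn: `CS[C@@]1(C)C[C@H:3]2[CH:4]=[CH:9][C@@H:7]1[N:2]=[N:6]2>>CS[C@@]1(C)C[CH:3]=[CH:4][CH:9]=[CH:7]1.[N:6]#[N:2]`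

As drawn, from left to right, this step is a retro-Diels-Alder loss of dinitrogen from the bicyclic adduct of an azine and an alkene.

Reading the two sides against each other, two bonds break, C3-N6 and N2-C7. N6-N2 ends up as the triple bond of `N#N`. In the carbon skeleton, C3-C4 rises to a double bond, C7-C9 rises to a double bond, and C9-C4 drops to a single bond. What remains, `CS[C@]1(C)C=CC=CC1`, is a six-membered carbon ring with the methylthio and methyl groups still on one carbon.

Things to track along the path: the place of the saddle point, the height of the climb, and whether the two breaking bonds move as a pair.

Conventions, for my later self: unless something else is named, an energy here is an electronic energy at B3LYP-D3(BJ)/def2-SVP in the gas phase, and a barrier is counted from the minimum at the reactant end of the path. Also, charges are IAO charges and bond orders are Wiberg bond orders in the IAO basis.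

Where does the transition state lie? The transition state lies at 23% of the stretch of the path in which the bonds change. The atoms to look at there are C3 with N6 on one side and N2 with C7 on the other. Once 23% of the stretch of the path in which the bonds change lies behind, the electronic energy at B3LYP-D3(BJ)/def2-SVP in the gas phase has come to 5.1 kcal/mol above the minimum at the reactant end of the path; C3-N6 measures 1.78 Å (bond order 0.62), N2-C7 measures 1.82 Å (0.60).

For the barrier of the step, the calculation finds a barrier of 5.1 kcal/mol at B3LYP-D3(BJ)/def2-SVP in the gas phase, in electronic energy, above the minimum at the reactant end of the path. Beside it stands a barrier of 8.4 kcal/mol at ωB97M-V/def2-TZVP//B3LYP-D3(BJ)/def2-SVP in the gas phase, in electronic energy, above the minimum at the reactant end of the path.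

How far have C3-N6 and N2-C7 come at the transition state? Early or late is judged here by the bond orders: on average the two breaking bonds have come 33% of their way at the transition state (early under 40%, late over 60%), which makes it early; the place on the way, in per cent of the stretch, is a second measure. At the transition state, N2-C7 and C3-N6 are about equally far along.

And along the stretch, do C3-N6 and N2-C7 change together or one after the other? Along the path N2-C7 and C3-N6 change together. C3-N6 has made half of its change by 34% of the stretch of the path in which the bonds change, and N2-C7 has made half of its change by 33% of that stretch. Along the path the bonds change in one stage.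

One stop past the saddle point. The atoms again are C3 with N6 and N2 with C7. Once 75% of the stretch of the path in which the bonds change lies behind, the electronic energy at B3LYP-D3(BJ)/def2-SVP in the gas phase has come to 19.5 kcal/mol below the minimum at the reactant end of the path; C3-N6 measures 2.31 Å (bond order 0.11), N2-C7 measures 2.31 Å (0.11). At 75% of that stretch the path is not yet at its end: the energy there lies 22.7 kcal/mol above the minimum at the product end of the path. The whole step carries a reaction energy of -42.2 kcal/mol at B3LYP-D3(BJ)/def2-SVP in the gas phase, in electronic energy, between the minima at the two ends of the path.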